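`C[C:5]#[N+:1][CH2-:9].O=[N+]([O-])/[CH:2]=[CH:6]/C1CC1`

Take C5-C6 and C9-C2, the two bonds that have to be made in `C[C:5]#[N+:1][CH2-:9].O=[N+]([O-])/[CH:2]=[CH:6]/C1CC1>>C[C:5]1=[N:1][CH2:9][C@H:2]([N+](=O)[O-])[C@H:6]1C1CC1`. The step drawn here, read from left to right, is a 1,3-dipolar cycloaddition of a nitrile ylide to an alkene. Now, what has to be broken? Nothing outright: C6-C2 drops to a single bond, and the carbon-nitrogen triple bond of the ylide becomes a double bond.

Let us take the partners in turn. What is the ylide? You have `C[C:5]#[N+:1][CH2-:9]`, and its reacting atoms are the chain C5, N1, C9. C5 carries a methyl group and is triple-bonded to N1. N1 bears a formal positive charge, and C9, a methylene end, bears a formal negative charge.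

What is the alkene? You have `O=[N+]([O-])/[CH:2]=[CH:6]/C1CC1`, with C2 and C6 joined by a double bond drawn trans. C2 carries the nitro group and one hydrogen; C6 carries the cyclopropyl ring and one hydrogen.

Which end meets which? C9, the methylene end of the ylide, bonds to C2, the carbon with the nitro group. C5, the carbon with the methyl group, bonds to C6, the carbon with the cyclopropyl ring.

What do you get? You get `C[C:5]1=[N:1][CH2:9][C@H:2]([N+](=O)[O-])[C@H:6]1C1CC1`, with a new five-membered ring made of C5, N1, C9, C2 and C6. New in it are a double bond from C5 to N1 and two stereocentres, C2 and C6, drawn with their configurations. The formal charges on N1 and C9 are gone.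

Gas phase, electronic energies, barriers from the complex of the two partners; the geometries come from B3LYP-D3(BJ)/def2-SVP. The two molecules first bind to a complex that lies 8.6 kcal/mol below them at B3LYP-D3(BJ)/def2-SVP; the saddle point lies above that complex and 4.4 kcal/mol below the separated molecules: hence the barriers here count from the complex. One caution: in a basis of this size each partner borrows the other's basis functions once the two are close, which lowers the complex and the transition state by a few kcal/mol against the separated molecules (basis-set superposition). +0.9 kcal/mol: by so much this step's barrier moves from B3LYP-D3(BJ)/def2-SVP, 4.2 kcal/mol, to ωB97M-V/def2-TZVP, 5.1 kcal/mol. That move has a median of +1.3 kcal/mol in its class (193 steps computed alike) and runs from +0.5 kcal/mol to +1.9 kcal/mol in eight of ten: this step lies inside that span. Add the class's median to a barrier at B3LYP-D3(BJ)/def2-SVP: in eight of ten or more of these steps the sum lay within 0.8 kcal/mol of the barrier at ωB97M-V/def2-TZVP; on a next step of the class allow for as much. This step's own sum, 5.5 kcal/mol, misses its barrier at ωB97M-V/def2-TZVP by 0.4 kcal/mol: within the allowance; taken as it is, the barrier at B3LYP-D3(BJ)/def2-SVP misses that at ωB97M-V/def2-TZVP by 0.9 kcal/mol; this step is itself among the 193 steps counted.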